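The ring of the reactant, `C[Si](C)(C)[C:9]1=[CH:4][C:1](=O)[C@H:2]1C#N`, has four atoms: C1, C2, C9 and C4. C1 bears the carbonyl oxygen, and C2 bears a hydrogen and the cyano group. C9 bears the trimethylsilyl group, and C4 bears a hydrogen. The ring's double bond joins C9 and C4, and C2 is the one saturated ring carbon, a stereocentre as drawn. The cyano group and the trimethylsilyl group thus stand on neighbouring ring atoms, C2 and C9, and the carbonyl carbon C1 is the other neighbour of C2. The step as drawn is `C[Si](C)(C)[C:9]1=[CH:4][C:1](=O)[C@H:2]1C#N>>C[Si](C)(C)/[C:9]([CH:4]=[C:1]=O)=[CH:2]\C#N`.

The step drawn here, read from left to right, is an electrocyclic ring opening of a cyclobutenone to a vinylketene.

Of the ring bonds, C1-C2 breaks. C1-C4 rises to a double bond, C9-C2 rises to a double bond, and C4-C9 drops to a single bond. The open structure, `C[Si](C)(C)/[C:9]([CH:4]=[C:1]=O)=[CH:2]\C#N`, holds no ring. In it C1 is the middle carbon of the ketene, with double bonds to oxygen and to C4. C4 keeps its hydrogen and stands between C1 and C9. C2 keeps its cyano group and has a double bond to C9, and the trimethylsilyl group stays on C9.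

From these structures one would expect a single concerted passage. The forecaster pictured one transition state, with the breaking bond stretched and the ring twisted. At the top the forecaster expected rotation of the termini to be incomplete. It reasoned that the cyano group on C2 would stabilize the terminus as the bond lengthened. The forecaster argued that the trimethylsilyl group on C9 would have a small effect on the barrier, since C9 would stand outside the breaking bond. The forecaster judged the ring to be otherwise unactivated. It concluded that the two groups would give only limited acceleration. It thought that the new ketene and the extended conjugation of the open chain would make the opening roughly thermoneutral to mildly exothermic, so the transition state should be central.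

The path can now be followed from the reactant end. Unless something else is named, an energy here is an electronic energy at B3LYP-D3(BJ)/def2-SVP in the gas phase, and a barrier is counted from the minimum at the reactant end of the path. By bond order is meant the Wiberg bond order in the IAO basis, by charge the IAO charge. The bond to look at along the way is C1-C2, the one bond that breaks.

2% into the stretch of the path in which the bonds change, the electronic energy at B3LYP-D3(BJ)/def2-SVP in the gas phase stands at 6.9 kcal/mol above the minimum at the reactant end of the path; C1-C2 is 1.67 Å long (bond order 0.81).

Where does the top of the path come? The transition state comes at 57% of the stretch of the path in which the bonds change. 57% into the stretch of the path in which the bonds change, the electronic energy at B3LYP-D3(BJ)/def2-SVP in the gas phase stands at 17.9 kcal/mol above the minimum at the reactant end of the path; C1-C2 is 2.11 Å long (bond order 0.40). And where lies the midpoint of the change in the breaking bond? C1-C2 is half changed at 53% of the stretch of the path in which the bonds change.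

The height of this saddle point is the next question. The calculation gives a 17.9 kcal/mol barrier in electronic energy above the minimum at the reactant end of the path at B3LYP-D3(BJ)/def2-SVP in the gas phase. Beside it stands a 22.1 kcal/mol barrier in electronic energy above the minimum at the reactant end of the path at ωB97M-V/def2-TZVP//B3LYP-D3(BJ)/def2-SVP in the gas phase. On the height of the climb, the blind forecast of 27.0 kcal/mol for the barrier in electronic energy above the minimum at the reactant end of the path at B3LYP-D3(BJ)/def2-SVP in the gas phase lies 9.1 kcal/mol over the calculated value. The blind forecast that the transition state would be central holds: judged by how far the bond changes have come, the transition state is central.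

Beyond the saddle point the same bond remains the one to look at. 99% into the stretch of the path in which the bonds change, the electronic energy at B3LYP-D3(BJ)/def2-SVP in the gas phase stands at 6.7 kcal/mol above the minimum at the reactant end of the path; C1-C2 is 2.46 Å long (bond order 0.10). The point at 99% of that stretch is not the path's end: its energy stands 14.4 kcal/mol above the minimum at the product end of the path. The calculation gives a reaction energy of -7.7 kcal/mol in electronic energy between the minima at the two ends of the path at B3LYP-D3(BJ)/def2-SVP in the gas phase. The blind forecast that the path would run in one stage holds: along the path the bonds change in one stage.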